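`O=[C:3]=[CH2:7].FC[C:9]#[CH:2]`

The drawing places a fluoromethyl group on the alkyne carbon C9 and a single hydrogen on the alkyne carbon C2, while the ketene offers its carbonyl carbon C3, which bears the oxygen, and its methylene carbon C7: `O=[C:3]=[CH2:7].FC[C:9]#[CH:2]>>O=[C:3]1[CH2:7][C:9](CF)=[CH:2]1`. The step drawn here, read from left to right, is a [2+2] cycloaddition of a ketene with an alkyne to a cyclobutenone. The ketene carbons carry nothing beyond that oxygen and the two hydrogens of C7. The alkyne is terminal, and its fluorine stands one carbon away from C9. Two bonds form: C7-C9 forms between the ketene methylene and the substituted alkyne carbon, and C3-C2 forms between the carbonyl carbon and the terminal alkyne carbon. C7-C3 drops to a single bond, and C2-C9, triple in the alkyne, drops to a double bond. The four-membered ring of the product runs C3, C7, C9, C2, with the ketone carbon C3 flanked by the methylene carbon C7 and the alkene carbon C2. The zero of every barrier is the separated molecules; one level serves throughout, B3LYP-D3(BJ)/def2-SVP, and the energies are electronic; every structure stays as optimised in the gas phase; a solvent model changes the energy alone. In the gas phase this step's barrier is 24.2 kcal/mol; in a conductor-like polarizable continuum model of acetonitrile it is 23.2 kcal/mol, and the shift is -1.0 kcal/mol. Taking the 80 counted steps of the class together, the median shift of the barrier is -1.7 kcal/mol; eight of ten lie between -3.2 kcal/mol and -0.4 kcal/mol; this step is one of the counted; it lies within that span. Where a further step of this class comes in, the barrier in the gas phase less 1.7 kcal/mol serves as the estimate of the one in the conductor-like model of acetonitrile; that estimate has a margin of 1.5 kcal/mol, the span's greatest distance from the median; the margin speaks of the shift alone and leaves open whether the continuum model is right; the margin of this class is larger than half of its median shift (1.5 kcal/mol against 1.7 kcal/mol): in eight of ten counted steps the barrier shifts the same way, by -3.2 kcal/mol at one end and -0.4 kcal/mol at the other. With this step's own numbers the rule reads 24.2 kcal/mol less 1.7 kcal/mol, or 22.5 kcal/mol; the barrier computed in the conductor-like model of acetonitrile is 23.2 kcal/mol, so that 0.7 kcal/mol lies between the two, inside the margin; had nothing been taken off, 1.0 kcal/mol would lie between the two.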